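I start with the drawn structures. The larger molecule is `COC(=O)C[C:4](=[O:9])[CH:2]=[C:7]=[O:6]`. C7 carries O6 at the chain's end and is doubly bonded to C2. C2 bears one hydrogen and is joined to C4. C4 carries O9 as a carbonyl oxygen, and a methylene group links C4 to a methyl ester. The other molecule is `[CH2:5]=[O:3]`, a methylene C5 doubly bonded to O3.

The product is `COC(=O)C[C:4]1=[CH:2][C:7](=[O:6])[O:3][CH2:5][O:9]1`. I trace its ring: C4, C2, C7, O3, C5, O9. Six atoms as drawn. So O9-C5 forms and C7-O3 forms. C4-C2 rises to a double bond. O9-C4 drops to a single bond, C2-C7 drops to a single bond, and C5-O3 drops to a single bond. The ester arm is drawn the same on both sides.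

Now my questions. How high is the saddle point of this step? And how does that figure depend on what I call the barrier?

I fix a convention: what follows is electronic energy at ωB97M-V/def2-TZVP on geometries from B3LYP-D3(BJ)/def2-SVP in the gas phase wherever nothing else is named, with each barrier counted from the separated molecules. For this step the calculation finds a barrier in electronic energy above the separated molecules at ωB97M-V/def2-TZVP//B3LYP-D3(BJ)/def2-SVP in the gas phase that comes to 3.6 kcal/mol.

Next I walk through the kinds of energy. With vibrations in their ground state I get a barrier in electronic energy with zero-point energy above the separated molecules at ωB97M-V/def2-TZVP//B3LYP-D3(BJ)/def2-SVP in the gas phase that comes to 6.0 kcal/mol. Then comes a barrier in enthalpy above the separated molecules at ωB97M-V/def2-TZVP//B3LYP-D3(BJ)/def2-SVP in the gas phase that comes to 5.0 kcal/mol. On to free energy, where going from electronic energy to free energy (harmonic, 1 atm) at B3LYP-D3(BJ)/def2-SVP in the gas phase raises the barrier, counted from the separated molecules, by 13.6 kcal/mol. That leaves me with a barrier in free energy (harmonic, 1 atm) above the separated molecules at ωB97M-V/def2-TZVP//B3LYP-D3(BJ)/def2-SVP in the gas phase that comes to 17.2 kcal/mol. I also change how the low modes are treated, and the computed result is a barrier in free energy (low modes after Grimme, 1 atm) above the separated molecules at ωB97M-V/def2-TZVP//B3LYP-D3(BJ)/def2-SVP in the gas phase that comes to 17.6 kcal/mol.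

The standard state is next. For a dissolved species, the standard state is an agreed reference concentration of one mole per litre, in place of the reference pressure used for a gas. With that reference I have a barrier in free energy (low modes after Grimme, 1 M) above the separated molecules at ωB97M-V/def2-TZVP//B3LYP-D3(BJ)/def2-SVP in the gas phase that comes to 15.7 kcal/mol.

Now I keep the geometries and vary the level. Side by side, on the geometries optimised at B3LYP-D3(BJ)/def2-SVP, the saddle point's and those of the minima on both sides, the barrier in electronic energy above the separated molecules in the gas phase comes to -1.9 kcal/mol at B3LYP-D3(BJ)/def2-SVP, 2.2 kcal/mol at M06-2X/6-31G(d), 1.7 kcal/mol at ωB97X-D/def2-SVP and 3.6 kcal/mol at ωB97M-V/def2-TZVP. Against the geometry's own level, in electronic energy in the gas phase, the change from B3LYP-D3(BJ)/def2-SVP to M06-2X/6-31G(d)//B3LYP-D3(BJ)/def2-SVP raises the barrier, counted from the separated molecules, by 4.1 kcal/mol. Likewise, in electronic energy in the gas phase, the change from B3LYP-D3(BJ)/def2-SVP to ωB97X-D/def2-SVP//B3LYP-D3(BJ)/def2-SVP raises the barrier, counted from the separated molecules, by 3.6 kcal/mol.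

The medium remains. What does a continuum around the molecules do? For acetonitrile, going from the gas phase to a conductor-like polarizable continuum model of acetonitrile at B3LYP-D3(BJ)/def2-SVP, in electronic energy, raises the barrier, counted from the separated molecules, by 2.6 kcal/mol. With the other model of that solvent, going from the gas phase to the SMD (solvation model based on density) continuum model of acetonitrile at B3LYP-D3(BJ)/def2-SVP, in electronic energy, raises the barrier, counted from the separated molecules, by 1.3 kcal/mol. For toluene, going from the gas phase to a conductor-like polarizable continuum model of toluene at B3LYP-D3(BJ)/def2-SVP, in electronic energy, raises the barrier, counted from the separated molecules, by 1.4 kcal/mol. Finally, going from the gas phase to the SMD (solvation model based on density) continuum model of toluene at B3LYP-D3(BJ)/def2-SVP, in electronic energy, moves the barrier, counted from the separated molecules, by 0.6 kcal/mol, which counts as about the same.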